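`C[C:3](=O)[O:1]/[CH:9]=[C:5](/C(F)(F)F)[C:2](C)=[O:4]>>C[C:3](=O)[O:4]/[C:2](C)=[C:5](/C(F)(F)F)[CH:9]=[O:1]`

`C[C:3](=O)[O:1]/[CH:9]=[C:5](/CC#N)[C:2](C)=[O:4]>>C[C:3](=O)[O:4]/[C:2](C)=[C:5](/CC#N)[CH:9]=[O:1]`

The two reactions drawn here belong to one class: read from left to right, each is a 1,5-shift of an acyl group between the two oxygens of an enol ester of a 1,3-dicarbonyl compound.

Single change: C5 carries a trifluoromethyl group in the trifluoromethyl member and a cyanomethyl group in the cyanomethyl member; every other atom is common to both reactants. Each reactant has an acetyl group, with carbonyl carbon C3, on the enol oxygen O1. O1 sits on C9, a carbon with one hydrogen, and C9 is double-bonded to C5. C5 also holds C2, a ketone carbon with a methyl group and the carbonyl oxygen O4. The bond changes are the same for both members. O4-C3 forms and O1-C3 breaks. Along the chain from O1 to O4 the drawn bonds swap: C9-O1 rises to a double bond, C5-C9 drops to a single bond, C2-C5 rises to a double bond, and O4-C2 drops to a single bond. The changed group sits on C5, the middle carbon of that chain. C5 keeps the same three neighbours, and it stands two bonds from O1 and from O4, three from C3. Each product has the acetyl group on O4, C9 as an aldehyde carbon, and C2, with its methyl group, as the enol carbon double-bonded to C5, which keeps its group.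

The kind of energy and the level stay the same throughout: electronic energy, at B3LYP-D3(BJ)/def2-SVP; a barrier means, for both members, the height above the reactant at its lowest located minimum; a gap is called only where it is larger than 1.0 kcal/mol; one set of geometries, from the gas phase, serves both media.

In the gas phase one finds a barrier of 12.4 kcal/mol for the trifluoromethyl member and of 18.0 kcal/mol for the cyanomethyl member; the trifluoromethyl member's is the lower by 5.6 kcal/mol.

The barriers in a conductor-like polarizable continuum model of toluene are 13.3 kcal/mol for the trifluoromethyl member and 18.0 kcal/mol for the cyanomethyl member; the trifluoromethyl member's is the lower by 4.7 kcal/mol.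

The change from the gas phase to the conductor-like model of toluene moves the trifluoromethyl member's barrier by +0.9 kcal/mol and the cyanomethyl member's by 0.0 kcal/mol; the gap, the cyanomethyl member's barrier less the trifluoromethyl member's, goes from +5.6 kcal/mol to +4.7 kcal/mol: a move of 0.9 kcal/mol.

Among 311 counted pairs that 235 reactions of the class form, the same change of medium moves a barrier by 0.3 kcal/mol in the median and a pair's gap by 0.2 kcal/mol, sizes without sign; eight of ten gaps move by 0.5 kcal/mol or less; the order that is called in the gas phase, in 175 pairs, stands in the conductor-like model of toluene in 158, is turned round in none and is too close to call in 17; the count takes in this pair too.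

Where a further pair of the class comes in, carry the gap over from the gas phase to the conductor-like model of toluene unchanged and allow 0.5 kcal/mol, which covers eight cases of ten; against a gap's 0.2 kcal/mol, a barrier's own median move is 0.3 kcal/mol: more, but not twice as much; none of these numbers says how accurate the continuum model is.

Worked on this pair: a move of 0.9 kcal/mol, beyond the allowance of 0.5 kcal/mol; the pair's order holds: the trifluoromethyl member has the lower barrier in the gas phase and in the conductor-like model of toluene.

How often such an estimate holds was counted on some computed cases of the class; for further cases it may hold less often.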